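`CO[C:2]1=[N:8][C@@H:1](c2ccc(C(C)=O)cc2)[CH2:9]1`

A methoxy group sits on C2, attached through its oxygen, and an aryl group sits on C1, a phenyl ring with an acetyl group para to the point of attachment. These two substituted carbons are the ones to keep in view in the reactant, `CO[C:2]1=[N:8][C@@H:1](c2ccc(C(C)=O)cc2)[CH2:9]1`. C2 is doubly bonded to N8, which carries no substituent and links C2 to C1. Besides the aryl group, C1 bears one hydrogen, and as drawn it is the stereocentre of the molecule. C9 is a methylene carbon with two hydrogens, bonded to both C1 and C2. The ring so described is made up of four atoms, three carbons and one nitrogen, and the methoxy and aryl groups are its only substituents.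

The whole change is written `CO[C:2]1=[N:8][C@@H:1](c2ccc(C(C)=O)cc2)[CH2:9]1>>CO[C:2](/[N:8]=[CH:1]/c1ccc(C(C)=O)cc1)=[CH2:9]`. C9-C1 breaks, and the ring opens. C9-C2 rises to a double bond, N8-C1 rises to a double bond, and C2-N8 drops to a single bond. No hydrogen moves and no atom enters or leaves, so the product, `C=C(/N=C/c1ccc(C(C)=O)cc1)OC`, is an isomer of the reactant.

That product is an open chain running C9, C2, N8, C1, with a double bond at each end and a single bond in the middle. C9 is now a terminal methylene group. The methoxy group stays on C2, which lies inside the chain, bonded to C9 and N8. The aryl group stays on C1, which keeps its one hydrogen and is no longer a stereocentre. As drawn, C2 and the aryl group lie on opposite sides of the nitrogen-carbon double bond at that end of the chain. The acetyl group and the phenyl ring keep all their bonds.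

A card of this reaction's class is counted over 41 reactions that we have computed ourselves, each with a path that joins its two ends; each is, as drawn, a four-electron ring opening of a 1-azetine; all of them are computed here along the path that forms the new carbon-nitrogen double bond in the (E) form, and start from a 2-methoxy-1-azetine with a group at position 4; of this reaction the same holds, and the card was counted without it. A barrier counts from the minimum at the reactant end of the path; all energies are electronic, at ωB97M-V/def2-TZVP//B3LYP-D3(BJ)/def2-SVP in the gas phase. From 27.7 kcal/mol to 38.9 kcal/mol run the middle eight tenths of the card's barriers; their median, 34.8 kcal/mol, is what the card estimates for this reaction. The card's test on itself: each member is left out in turn and given the median of the others; the mean absolute error is 2.9 kcal/mol, and 54% of the estimates lie within two kcal/mol. Calculated, this reaction's barrier is 34.4 kcal/mol. Against the card's middle eight tenths this barrier lies inside the span. The estimate is 0.4 kcal/mol too high; this miss is smaller than the card's mean error, 2.9 kcal/mol. At the saddle point, C9-C1: between 2.12 Å and 2.17 Å in eight of ten of the card's reactions, 2.16 Å in their median, which is the estimate, 2.16 Å in the calculation, 0.00 Å apart. The saddle point is central, judged by how far the bond changes have come.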